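`C[S@:3]([CH2:7][C:4](C1OCCO1)=[CH2:2])=[O:8]`

Let us start with what the drawing gives us. S3 carries a methyl group, the oxygen O8 and the methylene carbon C7. C7 is joined to C4, and C4 carries a dioxolane ring and the double bond to the terminal methylene carbon C2. Here is the step as we draw it: `C[S@:3]([CH2:7][C:4](C1OCCO1)=[CH2:2])=[O:8]>>C[S:3][O:8][CH2:2][C:4](C1OCCO1)=[CH2:7]`. As drawn, from left to right, this step is a [2,3]-sigmatropic rearrangement of an allylic sulfoxide or selenoxide (the Mislow-Evans type).

Reading the two sides, we see that C2-O8 forms and C7-S3 breaks. C4-C7 rises to a double bond, and C2-C4 and S3-O8 each drop to a single bond. The methyl group stays on sulfur, and the dioxolane ring stays on C4.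

We have one set of structures to work with: the saddle point and the minima on both sides are optimised at B3LYP-D3(BJ)/def2-SVP in the gas phase. Every other level is a single point on those structures. How high is the barrier at each level? And what separates reactant from product at each?

Here the level is B3LYP-D3(BJ)/def2-SVP in the gas phase, energies are told in electronic energy and a barrier is measured from the reactant at its lowest located minimum, save where something else is named. We begin the column on the board with a barrier that comes to 15.2 kcal/mol in electronic energy above the reactant at its lowest located minimum at B3LYP-D3(BJ)/def2-SVP in the gas phase. The first single point brings a barrier that comes to 18.6 kcal/mol in electronic energy above the reactant at its lowest located minimum at B3LYP/6-31G(d)//B3LYP-D3(BJ)/def2-SVP in the gas phase. Beside it we write a barrier that comes to 17.5 kcal/mol in electronic energy above the reactant at its lowest located minimum at B3LYP-D3(BJ)/6-31G(d)//B3LYP-D3(BJ)/def2-SVP in the gas phase. The last single point has another functional and another basis set, and there the calculation finds a barrier that comes to 25.4 kcal/mol in electronic energy above the reactant at its lowest located minimum at ωB97X-D/6-311+G(d,p)//B3LYP-D3(BJ)/def2-SVP in the gas phase.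

Now the two ends of the step. We open this column with a reaction energy that comes to -7.1 kcal/mol in electronic energy between the reactant and the product, each at its lowest located minimum at B3LYP-D3(BJ)/def2-SVP in the gas phase. The first single point brings a reaction energy that comes to -7.3 kcal/mol in electronic energy between the reactant and the product, each at its lowest located minimum at B3LYP/6-31G(d)//B3LYP-D3(BJ)/def2-SVP in the gas phase. Next to it stands a reaction energy that comes to -4.7 kcal/mol in electronic energy between the reactant and the product, each at its lowest located minimum at B3LYP-D3(BJ)/6-31G(d)//B3LYP-D3(BJ)/def2-SVP in the gas phase. The last single point gives a reaction energy that comes to -3.4 kcal/mol in electronic energy between the reactant and the product, each at its lowest located minimum at ωB97X-D/6-311+G(d,p)//B3LYP-D3(BJ)/def2-SVP in the gas phase.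

How far does each barrier lie from the one on the geometry's own level? We take the single points in the same order. For the first, from B3LYP-D3(BJ)/def2-SVP to B3LYP/6-31G(d)//B3LYP-D3(BJ)/def2-SVP the barrier, counted from the reactant at its lowest located minimum, rises by 3.4 kcal/mol; both barriers are in electronic energy in the gas phase. For the second, from B3LYP-D3(BJ)/def2-SVP to B3LYP-D3(BJ)/6-31G(d)//B3LYP-D3(BJ)/def2-SVP the barrier, counted from the reactant at its lowest located minimum, rises by 2.3 kcal/mol; both barriers are in electronic energy in the gas phase. For the third, from B3LYP-D3(BJ)/def2-SVP to ωB97X-D/6-311+G(d,p)//B3LYP-D3(BJ)/def2-SVP the barrier, counted from the reactant at its lowest located minimum, rises by 10.2 kcal/mol; both barriers are in electronic energy in the gas phase. Outside that comparison, for steps of this kind the more reliable ωB97M-V/def2-TZVP puts the reaction energy about 7 kcal/mol higher than ωB97X-D/6-311+G(d,p) does, which would make it about +4 kcal/mol for this step. In electronic energy the step is therefore uphill, not downhill. ωB97M-V/def2-TZVP also gives this step a barrier of 29.8 kcal/mol.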